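The step runs `C[N-:7][N+:6]#[C:1]C(F)(F)F.CC(=O)OC[C:8]#[C:2]C>>CC(=O)OC[c:8]1[c:1](C(F)(F)F)[n:6][n:7](C)[c:2]1C`, and the bonds to be made in it are C1-C8 and N7-C2. No bond is severed: C1-N6 and C8-C2 are drawn as triple bonds on the left and stand as ring bonds on the right. As drawn, from left to right, this step is a 1,3-dipolar cycloaddition of a nitrile imine to an alkyne. In the left partner, N7 carries the methyl group and a formal negative charge, N6 carries a formal positive charge, and C1 bears the trifluoromethyl group. In the right partner, C2 carries a methyl group and C8 the acetoxymethyl group. At the transition state the reacting atoms form a ring of five atoms.

How high is the barrier to that saddle point? From which starting point is it counted, and what becomes of the number when the energy method changes? For this case, what follows is electronic energy at ωB97M-V/def2-TZVP on geometries from B3LYP-D3(BJ)/def2-SVP in the gas phase wherever nothing else is named, with each barrier counted from the separated molecules. On that convention the calculation gives an 8.2 kcal/mol barrier in electronic energy above the separated molecules at ωB97M-V/def2-TZVP//B3LYP-D3(BJ)/def2-SVP in the gas phase.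

The separated molecules are one possible zero. The two partners also form a complex at the reactant end of the path, and this minimum is a starting point of its own. Taken from there, the same saddle point carries a 15.2 kcal/mol barrier in electronic energy above the complex of the two partners at ωB97M-V/def2-TZVP//B3LYP-D3(BJ)/def2-SVP in the gas phase. How far apart do the two zeros lie for the method that supplied the structures? Counted from the complex of the two partners the barrier in electronic energy at B3LYP-D3(BJ)/def2-SVP in the gas phase is 9.9 kcal/mol higher than counted from the separated molecules. The depth of the complex is no sharp number here: in a double-zeta basis close partners borrow each other's basis functions, and that lowers both the complex and the transition state by a few kcal/mol against the separated molecules.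

A second matter is the energy method itself: what does each one give for a single set of structures? In the calculation, keeping the structures of the saddle point and of the minima on both sides as B3LYP-D3(BJ)/def2-SVP gave them, the barrier in electronic energy above the separated molecules in the gas phase is 3.3 kcal/mol at B3LYP-D3(BJ)/def2-SVP, 9.5 kcal/mol at B3LYP/6-31G(d), 5.8 kcal/mol at M06-2X/6-31G(d), 8.0 kcal/mol at ωB97X-D/6-311+G(d,p) and 8.2 kcal/mol at ωB97M-V/def2-TZVP. Each of the other methods can also be paired with the one that supplied the structures. How large is each step from that reference? In the first pairing, going from B3LYP-D3(BJ)/def2-SVP to B3LYP/6-31G(d)//B3LYP-D3(BJ)/def2-SVP, in electronic energy in the gas phase, raises the barrier, counted from the separated molecules, by 6.2 kcal/mol. In the second, going from B3LYP-D3(BJ)/def2-SVP to M06-2X/6-31G(d)//B3LYP-D3(BJ)/def2-SVP, in electronic energy in the gas phase, raises the barrier, counted from the separated molecules, by 2.5 kcal/mol. In the third, going from B3LYP-D3(BJ)/def2-SVP to ωB97X-D/6-311+G(d,p)//B3LYP-D3(BJ)/def2-SVP, in electronic energy in the gas phase, raises the barrier, counted from the separated molecules, by 4.7 kcal/mol.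

Where does the step lead? The path ends at the ring of five atoms drawn on the right, and the formal charges of the left partner are gone. The step has a reaction energy in electronic energy between the minima at the two ends of the path at ωB97M-V/def2-TZVP//B3LYP-D3(BJ)/def2-SVP in the gas phase that comes to -110.5 kcal/mol. It also has a reaction energy in electronic energy between the minima at the two ends of the path at B3LYP-D3(BJ)/def2-SVP in the gas phase that comes to -106.7 kcal/mol.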